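The bonds to be made and broken can be read from `FC(F)(F)[C:6]#[CH:7].c1ccc2c(c1)O[B:1]([Br:3])O2>>FC(F)(F)/[C:6](=[CH:7]/[Br:3])[B:1]1Oc2ccccc2O1`: C6-B1 and C7-Br3 form, and B1-Br3 breaks. C6 carries the trifluoromethyl group and C7 its hydrogen; the bond C6-C7, a triple bond on the left, is a double bond on the right. The step drawn here, read from left to right, is a haloboration of an alkyne, boron and the halogen adding to one side over four centres. Boron keeps its two oxygen atoms on both sides of the arrow, and the bromine ends up on the carbon that bears the hydrogen, the boron on the carbon that bears the trifluoromethyl group.

How high is the saddle point between these two ends? Does its height stay one number when the kind of energy changes? And from where is it to be counted, from the two molecules apart or from the complex that they form?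

Each barrier below belongs to one and the same saddle point. A convention comes first: unless something else is named, an energy here is an electronic energy at ωB97M-V/def2-TZVP on geometries from B3LYP-D3(BJ)/def2-SVP in the gas phase and a barrier is counted from the separated molecules. The calculation then finds a barrier that comes to 30.7 kcal/mol in electronic energy above the separated molecules at ωB97M-V/def2-TZVP//B3LYP-D3(BJ)/def2-SVP in the gas phase.

The kinds of energy form a ladder that starts from this bare electronic value. Its first rung is a barrier that comes to 30.4 kcal/mol in electronic energy with zero-point energy above the separated molecules at ωB97M-V/def2-TZVP//B3LYP-D3(BJ)/def2-SVP in the gas phase. The enthalpy of activation is the enthalpy of the transition state minus the enthalpy of the starting point of the count, which puts thermal energy and the pressure-volume term on top of the electronic and zero-point energy. The next rung is a barrier that comes to 30.2 kcal/mol in enthalpy above the separated molecules at ωB97M-V/def2-TZVP//B3LYP-D3(BJ)/def2-SVP in the gas phase. Free energy follows, and the saddle point stands at a barrier that comes to 41.9 kcal/mol in free energy (harmonic, 1 atm) above the separated molecules at ωB97M-V/def2-TZVP//B3LYP-D3(BJ)/def2-SVP in the gas phase. The treatment of the low modes is the next thing to vary, and it brings a barrier that comes to 43.1 kcal/mol in free energy (low modes after Grimme, 1 atm) above the separated molecules at ωB97M-V/def2-TZVP//B3LYP-D3(BJ)/def2-SVP in the gas phase. The standard state comes last: the harmonic count arrives at a barrier that comes to 40.0 kcal/mol in free energy (harmonic, 1 M) above the separated molecules at ωB97M-V/def2-TZVP//B3LYP-D3(BJ)/def2-SVP in the gas phase, and the other treatment of the low modes at a barrier that comes to 41.2 kcal/mol in free energy (low modes after Grimme, 1 M) above the separated molecules at ωB97M-V/def2-TZVP//B3LYP-D3(BJ)/def2-SVP in the gas phase.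

The separated molecules are one zero. The complex of the two partners, the minimum at the reactant end of the path, is a second. That second zero carries a barrier that comes to 35.7 kcal/mol in electronic energy above the complex of the two partners at ωB97M-V/def2-TZVP//B3LYP-D3(BJ)/def2-SVP in the gas phase. The same zero carries a barrier that comes to 37.2 kcal/mol in free energy (harmonic, 1 atm) above the complex of the two partners at ωB97M-V/def2-TZVP//B3LYP-D3(BJ)/def2-SVP in the gas phase and a barrier that comes to 36.2 kcal/mol in free energy (low modes after Grimme, 1 atm) above the complex of the two partners at ωB97M-V/def2-TZVP//B3LYP-D3(BJ)/def2-SVP in the gas phase. How far apart do the two zeros lie? Counted from the complex of the two partners the barrier in electronic energy at B3LYP-D3(BJ)/def2-SVP in the gas phase is 7.1 kcal/mol higher than counted from the separated molecules. One caution: in a basis of this size each partner borrows the other's basis functions once the two are close, which lowers the complex and the transition state by a few kcal/mol against the separated molecules (basis-set superposition).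

Where does the step lead? The path ends with a reaction energy of -22.8 kcal/mol in electronic energy between the minima at the two ends of the path at ωB97M-V/def2-TZVP//B3LYP-D3(BJ)/def2-SVP in the gas phase. The same path has a reaction energy of -25.4 kcal/mol in electronic energy between the minima at the two ends of the path at B3LYP-D3(BJ)/def2-SVP in the gas phase.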